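`[CH:7]#[N+:5][CH2-:6].C/[CH:8]=[CH:2]/C>>C[C@@H:8]1[CH:7]=[N:5][CH2:6][C@H:2]1C`

`[CH:7]#[N+:5][CH2-:6].CCOC(=O)/[CH:2]=[CH:8]/C>>CCOC(=O)[C@H:2]1[CH2:6][N:5]=[CH:7][C@@H:8]1C`

One class holds both reactions shown: taken from left to right as drawn, either one is a 1,3-dipolar cycloaddition of a nitrile ylide to an alkene. The single change between the two reactions lies in the group on C2: the methyl member has a methyl group there, the ethoxycarbonyl member an ethoxycarbonyl group. On the left-hand side of each reaction stand two molecules. One is the same in both members, the ylide: C7 carries one hydrogen and a triple bond to N5, N5 bears a positive formal charge, and the methylene carbon C6 on N5 bears a negative one. The other is the alkene, with a double bond between C8 and C2 and a methyl group on C8. The right-hand side of each reaction is one uncharged molecule, a five-membered ring of one nitrogen atom and four carbon atoms. Two bonds form in both members: C7-C8 and C6-C2. C8-C2 drops to a single bond, and the triple bond between C7 and N5 on the left-hand side stands as a double bond on the right-hand side. The changed group sits directly on C2, one of the atoms whose bonds change: on the left-hand side it is attached to an alkene carbon, on the right-hand side to a ring carbon bonded to C6 and C8. In the ethoxycarbonyl member the carbonyl carbon is the atom bonded to C2, and the carbonyl oxygen and the ethoxy part lie one bond beyond it.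

Reaction energies are ranked with their signs, the more negative being the lower, and not ranked at 1.0 kcal/mol or less apart; the four numbers rest on the structures optimised in the gas phase; one definition serves both members: right-hand side less left-hand side, taken between the separate, relaxed molecules of the two sides; neither the kind of energy nor the level changes: each number is an electronic reaction energy at B3LYP-D3(BJ)/def2-SVP. In the gas phase, -68.7 kcal/mol is computed as the reaction energy of the methyl member, -67.2 kcal/mol as that of the ethoxycarbonyl member: a difference of 1.5 kcal/mol, and the methyl member lies lower. In a conductor-like polarizable continuum model of toluene the methyl member shows a reaction energy of -68.5 kcal/mol, the ethoxycarbonyl member one of -66.7 kcal/mol, so that the methyl member lies 1.8 kcal/mol lower. The difference, the ethoxycarbonyl member's reaction energy less the methyl member's, is itself a reaction energy: that of a formal exchange, the ethoxycarbonyl member's reaction run forwards and the methyl member's run backwards. Putting the conductor-like model of toluene in place of the gas phase shifts the methyl member's reaction energy by +0.2 kcal/mol and the ethoxycarbonyl member's by +0.5 kcal/mol; the difference reads +1.5 kcal/mol in the gas phase and +1.8 kcal/mol in the conductor-like model of toluene and so changes by 0.3 kcal/mol. For this class the count runs over 149 pairs, which draw on 176 reactions: by size, reaction energies shift by 0.3 kcal/mol in the median and differences change by 0.2 kcal/mol; eight in ten differences change by no more than 0.3 kcal/mol; 115 pairs can be ranked in the gas phase, and in the conductor-like model of toluene the ranking is unchanged in 113, reversed in none and lost, as too close, in 2; this pair was itself counted. For one more pair from the class, take the difference as it stands in the gas phase and use that value in the conductor-like model of toluene: eight pairs out of ten stay within 0.3 kcal/mol; the ranking is kept in 113 of 115 ranked pairs; the 0.2 kcal/mol of a difference compares with 0.3 kcal/mol for a reaction energy on its own: larger, though not double; the counts compare one setting with the other and give no verdict on the continuum model. This pair: a change of 0.3 kcal/mol in the difference, within the 0.3 kcal/mol that covers eight pairs in ten; in the gas phase as in the conductor-like model of toluene, the lower reaction energy belongs to the methyl member.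

How often such an estimate holds was counted on some computed cases of the class; for further cases it may hold less often.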